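`N#Cc1ccc(-c2cccc([C:10]3=[CH:6][C:1](=[O:5])[C:7](=[O:3])[O:2]3)c2)cc1`

What exactly do people mean by the barrier of this step, and how high is it?

Let us begin with the five-membered ring of the reactant. C7 carries the carbonyl oxygen O3 and stands between the ring oxygen O2 and the ketone carbon C1, which carries O5. C1 is joined to the CH carbon C6, and C6 is doubly bonded to C10. C10 closes the ring through O2 and bears an aryl group whose far ring holds the cyano group.

The step as drawn is `N#Cc1ccc(-c2cccc([C:10]3=[CH:6][C:1](=[O:5])[C:7](=[O:3])[O:2]3)c2)cc1>>N#Cc1ccc(-c2cccc([C:10]([CH:6]=[C:1]=[O:5])=[O:2])c2)cc1.[C-:7]#[O+:3]`. As drawn, from left to right, this step is a loss of carbon monoxide from a furan-2,3-dione to an alpha-oxoketene. Two bonds break: O2-C7 and C7-C1. C1-C6 rises to a double bond, O2-C10 rises to a double bond, C7-O3 rises to a triple bond, and C6-C10 drops to a single bond.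

Before any calculation, the forecaster reasoned that the link between the two adjacent carbonyl carbons was weak. It argued that the ester-type O2-C7 bond would break later, cost more and set the barrier. It expected the remote aryl group to help only slightly. For the overall balance, the forecaster reasoned that the two broken bonds would be roughly offset by the triple bond of carbon monoxide and the ketene unit. It expected the products to lie somewhat above the reactant.

Now to your question. One saddle point can carry several correct barrier numbers, and each depends on how it is counted. A number needs its convention first. Unless something else is named, an energy here is an electronic energy at ωB97M-V/def2-TZVP on geometries from B3LYP-D3(BJ)/def2-SVP in the gas phase, and a barrier is counted from the reactant at its lowest located minimum. The calculation finds a 27.7 kcal/mol barrier in electronic energy above the reactant at its lowest located minimum at ωB97M-V/def2-TZVP//B3LYP-D3(BJ)/def2-SVP in the gas phase. Concerning this height, the blind forecast of 30.0 kcal/mol for the barrier in electronic energy above the reactant at its lowest located minimum at ωB97M-V/def2-TZVP//B3LYP-D3(BJ)/def2-SVP in the gas phase lies 2.3 kcal/mol over the calculated value.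

Next, keep the same geometries and change only the level of theory. The barrier in electronic energy above the reactant at its lowest located minimum in the gas phase, always with the saddle point and the minima on both sides as optimised at B3LYP-D3(BJ)/def2-SVP, comes to 28.0 kcal/mol at B3LYP-D3(BJ)/def2-SVP, 34.2 kcal/mol at PBE0-D3(BJ)/def2-SVP, 28.8 kcal/mol at ωB97X-D/6-311+G(d,p) and 27.7 kcal/mol at ωB97M-V/def2-TZVP. Now take the geometry's own level as the reference. Set against B3LYP-D3(BJ)/def2-SVP, PBE0-D3(BJ)/def2-SVP//B3LYP-D3(BJ)/def2-SVP raises the barrier, counted from the reactant at its lowest located minimum, by 6.2 kcal/mol, both in electronic energy in the gas phase. In the second comparison, set against B3LYP-D3(BJ)/def2-SVP, ωB97X-D/6-311+G(d,p)//B3LYP-D3(BJ)/def2-SVP moves the barrier, counted from the reactant at its lowest located minimum, by 0.9 kcal/mol, which counts as about the same, both in electronic energy in the gas phase.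

That leaves the question of where the step leads. The path closes with an 11.8 kcal/mol reaction energy in electronic energy between the minima at the two ends of the path at ωB97M-V/def2-TZVP//B3LYP-D3(BJ)/def2-SVP in the gas phase. Its ends also show an 18.7 kcal/mol reaction energy in electronic energy between the minima at the two ends of the path at B3LYP-D3(BJ)/def2-SVP in the gas phase. The two sides show a 13.8 kcal/mol reaction energy in electronic energy between the separate, relaxed molecules of the two sides at ωB97M-V/def2-TZVP//B3LYP-D3(BJ)/def2-SVP in the gas phase. The blind forecast of 6.0 kcal/mol for the reaction energy in electronic energy between the separate, relaxed molecules of the two sides at ωB97M-V/def2-TZVP//B3LYP-D3(BJ)/def2-SVP in the gas phase lies 7.8 kcal/mol under the calculated value.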